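`[CH2:8]1[N:3]([CH2:1][CH2:9][N:2]([C:6](=[S:5])SCc2ccc([N+](=O)[O-])cc2)[CH2:7]1)[CH2:4]C(NC(C)C)=O`

We begin with the ring C1-C9-N2-C7-C8-N3, the part that moves, and we draw the whole molecule around it. `[CH2:8]1[N:3]([CH2:1][CH2:9][N:2]([C:6](=[S:5])SCc2ccc([N+](=O)[O-])cc2)[CH2:7]1)[CH2:4]C(NC(C)C)=O` On the board, N2 holds C6, which carries S5 and a sulfur bearing a nitrobenzyl group. N3 holds C4, the methylene of an amide arm ending in an isopropyl group. The step is a piperazine ring passing out of its chair. The chair is the one in which C4 on N3 is equatorial. The two minima are a chair and a twist-boat. The energies and structures were taken from the neural network potential OrbMol v2. Before we look at any energy, we let a forecast speak from the drawing alone.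

The forecaster saw two different nitrogens in the ring and reasoned that N2, with its lone pair drawn into the carbon–sulfur double bond, sat nearly planar, which already strained the chair a little and cut the torsional cost at that end. It judged that this put the barrier a little below that of a plain carbocycle of the same ring size, even with C7 and C9 still pressed against the thiocarbonyl substituents. At N3 it saw a pyramidal amine whose shorter carbon–nitrogen bonds and missing set of eclipsing contacts softened the transition state further. In the twist-boat it placed C4 in a pseudo-equatorial or isoclinal position, with some added crowding but no severe contact, as N3 could adjust its pyramid. It let the contact between the amide hydrogen and the N3 lone pair cancel between the two forms. It gave the remote nitrobenzyl group little part beyond a possible slight stabilisation from folding in the gas phase. From these reasons it set down one figure for the barrier and another for the twist-boat above the chair.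

We turn to the calculation and set those reasons beside it. The potential was built to copy ωB97M-V in def2-TZVPD. We read the energies along the path, starting in the chair. The zero is the starting minimum, in gas-phase electronic energy, except where stated. How far does the ring have to go? It faces a climb of 5.9 kcal/mol in electronic energy to the saddle point. The barrier is that of a single initial conformer. Adding vibrations and temperature, we arrive at 6.5 kcal/mol as the free energy of activation at 298 K (low modes after Grimme). On the barrier in electronic energy the forecaster said 9.5 kcal/mol, which is 3.6 kcal/mol too high. Where does the ring land? The second minimum sits 3.7 kcal/mol above the first in electronic energy. The forecast of 5.0 kcal/mol for the end minus the start in electronic energy proved 1.3 kcal/mol too high. From that minimum, the ring needs 2.2 kcal/mol in electronic energy for the reverse step. The free energy of the step at 298 K comes to 4.5 kcal/mol. What do the nitrogens do along the way? The total of the bond angles around N3 moves from about 335° through 332° at the top to about 340°. The total of the bond angles around N2 is about 360° in the chair, 360° at the top and about 355° in the twist-boat. The twist about N2-C6 (zero when flat) measures about 5° at the top. We leave the ring there on the board. The step stops short of the other chair, which was left out.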